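One look at `C[B:2](CC#N)[CH2:1][C:6]#[N:7]>>C[B:2](CC#N)[N:7]=[C:6]=[CH2:1]` should send a forecaster's eye to the boron atom B2 and to the nitrile nitrogen N7.

The step drawn here, read from left to right, is a 1,3 shift of boron from carbon to nitrogen in alpha-boryl nitriles.

What can be read off the drawing? On the left, B2 carries a methyl group, a cyanomethyl arm that stays untouched, and the carbon C1. C1 is joined to C6, and C6 is joined to N7 by a triple bond. On the right, B2 is bonded to N7, and the chain of C1, C6 and N7 holds two double bonds. B2-C1 breaks and B2-N7 forms. C1-C6 rises to a double bond, and C6-N7 drops to a double bond.

How would boron get across? The forecaster pictured a cyclic transition state through B2, C1, C6 and N7. It reasoned that the empty p orbital on boron would reach toward the nitrogen lone pair, while the electrons of the breaking bond would flow into the new carbon-carbon pi bond.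

How hard should that be? The forecaster argued that the lone pair would aim straight along the triple-bond axis. Bringing B2 onto N7 should then demand severe bending at C6 and N7, and the overlap at the transition state should be poor. The forecaster judged that the groups on boron would offer only modest help. The forecaster thought a nitrile should be more stable than the product form, but it also thought a boron-nitrogen bond should be stronger than a boron-carbon bond. The forecaster concluded that the product side should be the higher one. It inferred a figure for the barrier from these penalties.

What should the transition state look like? With the product side the higher one, the transition state should resemble the product more than the reactant. The forecaster pictured B2-C1 as substantially stretched and B2-N7 as already well formed. It concluded that the transition state would be late.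

Does anything lie between the two ends of the path? The path has a single stage.

How high is the climb? Unless the sentence names something else, read every energy as electronic energy at ωB97M-V/def2-TZVP on geometries from B3LYP-D3(BJ)/def2-SVP in the gas phase and every barrier as measured from the minimum at the reactant end of the path. The calculation gives a barrier of 24.1 kcal/mol above the minimum at the reactant end of the path, in electronic energy at ωB97M-V/def2-TZVP//B3LYP-D3(BJ)/def2-SVP in the gas phase. The blind forecast of 28.0 kcal/mol for the barrier in electronic energy above the minimum at the reactant end of the path at ωB97M-V/def2-TZVP//B3LYP-D3(BJ)/def2-SVP in the gas phase came out 3.9 kcal/mol too high.

Where does the breaking bond stand? The reactant has B2-C1 measuring 1.60 Å at the reactant end of the path, and the optimised saddle structure has B2-C1 measuring 2.11 Å at the transition state. The forecast of 2.05 Å for B2-C1 came out 0.06 Å too short, which counts as a hit.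

And the new bond to nitrogen? The product has B2-N7 measuring 1.40 Å at the product end of the path, and the same saddle structure has B2-N7 measuring 1.66 Å at the transition state. The forecast of 1.72 Å for B2-N7 came out 0.06 Å too long, which counts as a hit.

How does charge sit on the reacting atoms? The charges are IAO charges and the bond orders are of Wiberg's kind, in the IAO basis, at B3LYP-D3(BJ)/def2-SVP. The calculation assigns a charge of 0.40 e on B2 at the reactant end of the path and a charge of 0.36 e on B2 at the transition state. Beside boron stand a charge of -0.42 e on C1 at the reactant end of the path and a charge of -0.36 e on C1 at the transition state. The nitrile nitrogen has a charge of -0.24 e on N7 at the reactant end of the path and a charge of -0.26 e on N7 at the transition state.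

How far have the bonds come? The computed structure has a B2-N7 bond order of 0.65 and a B2-C1 bond order of 0.41. Along the chain it has a C1-C6 bond order of 1.43 and a C6-N7 bond order of 2.16. B2-N7 has covered 50% of the way to its product bond order, and B2-C1 has covered 65% of the way to its product bond order. The two forming and breaking bonds have made 58% of their change in bond order on average. The blind forecast that the transition state would be late does not hold: the transition state is central.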